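We begin with what is drawn on the board: `CC(C)[C:8](=[O:6])/[CH:9]=[CH:1]\[O:3][SiH:4](C)C>>CC(C)/[C:8]([O:6][SiH:4](C)C)=[CH:9]/[CH:1]=[O:3]`. On the left, Si4 carries a hydrogen and two methyl groups and sits on O3. O3 sits on C1, C9 links C1 to C8, and C8 carries an isopropyl group and the carbonyl oxygen O6. On the right, Si4 sits on O6. The O6-Si4 bond forms and the O3-Si4 bond breaks. C8-C9 rises to a double bond, and so does C1-O3. O6-C8 drops to a single bond, and so does C9-C1. As drawn, from left to right, this step is a 1,5-shift of a silyl group between the two oxygens of a silyl enol ether of a 1,3-dicarbonyl compound.

The forecaster pictured Si4 bridging O3 and O6 as a five-coordinate centre in a cyclic transition state. It reasoned that this bridge would be within reach. It expected the hydrogen on the silicon to leave that centre more accepting of a fifth ligand. For the two ends, the forecaster argued that the ketone carbonyl would be stronger than the aldehyde carbonyl. It expected the more substituted double bond of the product to pull the other way. It judged that these would nearly cancel and that the loss of the ketone would win slightly.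

We now ask how high the saddle point stands. Unless something else is named, barriers are counted from the reactant at its lowest located minimum and given in electronic energy, in the gas phase, at ωB97M-V/def2-TZVP//B3LYP-D3(BJ)/def2-SVP. The calculation gives a barrier that comes to 7.5 kcal/mol above the reactant at its lowest located minimum, in electronic energy at ωB97M-V/def2-TZVP//B3LYP-D3(BJ)/def2-SVP in the gas phase. The blind forecast of 22.0 kcal/mol for the barrier in electronic energy above the reactant at its lowest located minimum at ωB97M-V/def2-TZVP//B3LYP-D3(BJ)/def2-SVP in the gas phase proved 14.5 kcal/mol too high.

That is the bare electronic energy, and we now walk through the other kinds. Next on the board goes a barrier that comes to 7.7 kcal/mol above the reactant at its lowest located minimum, in electronic energy with zero-point energy at ωB97M-V/def2-TZVP//B3LYP-D3(BJ)/def2-SVP in the gas phase. Beside it we write a barrier that comes to 6.9 kcal/mol above the reactant at its lowest located minimum, in enthalpy at ωB97M-V/def2-TZVP//B3LYP-D3(BJ)/def2-SVP in the gas phase. The free energy of activation is the difference in Gibbs free energy between the saddle point and the reactant minimum. The harmonic treatment yields a barrier that comes to 9.3 kcal/mol above the reactant at its lowest located minimum, in free energy (harmonic, 1 atm) at ωB97M-V/def2-TZVP//B3LYP-D3(BJ)/def2-SVP in the gas phase. Treating the low modes differently yields a barrier that comes to 8.8 kcal/mol above the reactant at its lowest located minimum, in free energy (low modes after Grimme, 1 atm) at ωB97M-V/def2-TZVP//B3LYP-D3(BJ)/def2-SVP in the gas phase. The other standard state leaves us with a barrier that comes to 9.3 kcal/mol above the reactant at its lowest located minimum, in free energy (harmonic, 1 M) at ωB97M-V/def2-TZVP//B3LYP-D3(BJ)/def2-SVP in the gas phase, and with a barrier that comes to 8.8 kcal/mol above the reactant at its lowest located minimum, in free energy (low modes after Grimme, 1 M) at ωB97M-V/def2-TZVP//B3LYP-D3(BJ)/def2-SVP in the gas phase.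

Now we keep the structures and change the functional and basis set. With the saddle point and the minima on both sides kept as optimised at B3LYP-D3(BJ)/def2-SVP, the barrier in electronic energy above the reactant at its lowest located minimum in the gas phase comes to 7.5 kcal/mol at B3LYP-D3(BJ)/def2-SVP, 8.4 kcal/mol at B3LYP-D3(BJ)/def2-TZVP, 10.0 kcal/mol at M06-2X/6-311+G(d,p), 6.7 kcal/mol at PBE0-D3(BJ)/def2-TZVP and 7.5 kcal/mol at ωB97M-V/def2-TZVP. We take the shifts one at a time. With B3LYP-D3(BJ)/def2-SVP as the reference, B3LYP-D3(BJ)/def2-TZVP//B3LYP-D3(BJ)/def2-SVP moves the barrier, counted from the reactant at its lowest located minimum, by no more than 0.9 kcal/mol, in electronic energy in the gas phase: the two values count as about the same. With B3LYP-D3(BJ)/def2-SVP as the reference, M06-2X/6-311+G(d,p)//B3LYP-D3(BJ)/def2-SVP gives a barrier, counted from the reactant at its lowest located minimum, that is 2.5 kcal/mol higher, in electronic energy in the gas phase. With B3LYP-D3(BJ)/def2-SVP as the reference, PBE0-D3(BJ)/def2-TZVP//B3LYP-D3(BJ)/def2-SVP moves the barrier, counted from the reactant at its lowest located minimum, by no more than 0.8 kcal/mol, in electronic energy in the gas phase: the two values count as about the same.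

Last come the continuum media. The barrier, counted from the reactant at its lowest located minimum, moves by 0.3 kcal/mol on the way from the gas phase into a conductor-like polarizable continuum model of toluene, at B3LYP-D3(BJ)/def2-SVP, in electronic energy: the two values count as about the same, and the barrier, counted from the reactant at its lowest located minimum, moves by 0.3 kcal/mol on the way from the gas phase into the SMD (solvation model based on density) continuum model of toluene, at B3LYP-D3(BJ)/def2-SVP, in electronic energy: the two values count as about the same. We turn to the other solvent. The barrier, counted from the reactant at its lowest located minimum, moves by 0.6 kcal/mol on the way from the gas phase into a conductor-like polarizable continuum model of acetonitrile, at B3LYP-D3(BJ)/def2-SVP, in electronic energy: the two values count as about the same, and the barrier, counted from the reactant at its lowest located minimum, moves by 0.8 kcal/mol on the way from the gas phase into the SMD (solvation model based on density) continuum model of acetonitrile, at B3LYP-D3(BJ)/def2-SVP, in electronic energy: the two values count as about the same.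

Where does the step lead? We write down a reaction energy that comes to -0.3 kcal/mol between the minima at the two ends of the path, in electronic energy at B3LYP-D3(BJ)/def2-SVP in the gas phase. We add a reaction energy that comes to 0.5 kcal/mol between the minima at the two ends of the path, in electronic energy at ωB97M-V/def2-TZVP//B3LYP-D3(BJ)/def2-SVP in the gas phase. We also note a reaction energy that comes to 0.5 kcal/mol between the reactant and the product, each at its lowest located minimum, in electronic energy at ωB97M-V/def2-TZVP//B3LYP-D3(BJ)/def2-SVP in the gas phase. The blind forecast of 2.0 kcal/mol for the reaction energy in electronic energy between the reactant and the product, each at its lowest located minimum at ωB97M-V/def2-TZVP//B3LYP-D3(BJ)/def2-SVP in the gas phase proved 1.5 kcal/mol too high, which counts as a hit.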